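`C[C:2](N)([OH:9])[CH:5](O)[CH:3]=[O:7]`

A: Start with the bonds. O7-H9 forms, O9-H9 breaks and C2-C5 breaks. The whole change is `C[C:2](N)([OH:9])[CH:5](O)[CH:3]=[O:7]>>C[C:2](N)=[O:9].O/[CH:5]=[CH:3]\[OH:7]`.

B: So one molecule, `CC(N)(O)C(O)C=O`, comes apart into two?

A: Yes, into `C[C:2](N)=[O:9]` and `O/[CH:5]=[CH:3]\[OH:7]`. C2 carries a methyl group, an amino group and the hydroxyl oxygen O9. C5 carries its own hydroxyl group and is joined to the aldehyde carbon C3, whose oxygen is O7.

B: And the remaining bonds along that chain?

A: C2-O9 rises to a double bond. C5-C3 rises to a double bond. C3-O7 drops to a single bond. H9 ends on O7.

B: How are the reacting atoms arranged at the saddle point?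

A: They form a ring of six atoms there: H9, O9, C2, C5, C3 and O7.

B: Then the questions. How high is the barrier, and how does the number move when the level changes on the same set of optimised structures?

A: The convention comes before any energy: the level is B3LYP-D3(BJ)/def2-SVP in the gas phase and the energies are given in electronic energy, unless something else is named; a barrier is counted from the minimum at the reactant end of the path.

B: Go on, with the geometry's own level.

A: For the hydrogen shift with cleavage the calculation gives an 18.6 kcal/mol barrier in electronic energy above the minimum at the reactant end of the path at B3LYP-D3(BJ)/def2-SVP in the gas phase.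

B: What do the single points on those structures say?

A: One functional after the other. The calculation gives a 25.1 kcal/mol barrier in electronic energy above the minimum at the reactant end of the path at M06-2X/def2-TZVP//B3LYP-D3(BJ)/def2-SVP in the gas phase.

B: And the other one?

A: There the calculation gives a 26.9 kcal/mol barrier in electronic energy above the minimum at the reactant end of the path at ωB97M-V/def2-TZVP//B3LYP-D3(BJ)/def2-SVP in the gas phase.

B: Now the two ends of the path. What separates them in energy?

A: At the geometry's own level the calculation gives a reaction energy of -15.0 kcal/mol in electronic energy between the minima at the two ends of the path at B3LYP-D3(BJ)/def2-SVP in the gas phase. The single points come next, with a reaction energy of -8.2 kcal/mol in electronic energy between the minima at the two ends of the path at M06-2X/def2-TZVP//B3LYP-D3(BJ)/def2-SVP in the gas phase. Then the calculation gives a reaction energy of -7.8 kcal/mol in electronic energy between the minima at the two ends of the path at ωB97M-V/def2-TZVP//B3LYP-D3(BJ)/def2-SVP in the gas phase.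

B: Back to the barrier, then. What is each shift against the starting level, in the same order?

A: According to the calculation, going from B3LYP-D3(BJ)/def2-SVP to M06-2X/def2-TZVP//B3LYP-D3(BJ)/def2-SVP, in electronic energy in the gas phase, raises the barrier, counted from the minimum at the reactant end of the path, by 6.5 kcal/mol.

B: And the second shift?

A: According to the calculation, going from B3LYP-D3(BJ)/def2-SVP to ωB97M-V/def2-TZVP//B3LYP-D3(BJ)/def2-SVP, in electronic energy in the gas phase, raises the barrier, counted from the minimum at the reactant end of the path, by 8.3 kcal/mol.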